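Take nothing on trust, and begin with what is drawn: `CCOC(=O)C[S:2]C.[CH3:5][Br:8]>>CCOC(=O)C[S@@+:2](C)[CH3:5].[Br-:8]`. As drawn, from left to right, this step is a bimolecular alkylation of a sulfide by an alkyl halide to a sulfonium salt. At the reactant end stand two neutral molecules, the sulfide `CCOC(=O)C[S:2]C` and the alkyl halide `[CH3:5][Br:8]`. In the sulfide, S2 carries two carbon substituents: a methyl group and a methylene group that leads on to the ethyl ester group. In the halide, C5 carries three hydrogens and Br8. On the right of the arrow stands the sulfonium cation `CCOC(=O)C[S+:2](C)[CH3:5]`, where S2 carries three carbon substituents and a formal positive charge, and beside it the anion `[Br-:8]`. Check the charges: a neutral pair on the left, one cation and one anion on the right, so the net charge stays neutral. Check the bonds as well. S2-C5 forms. C5-Br8 breaks. C5 is the atom that these two bonds share: it is joined to Br8 on the left and to S2 on the right. The ester group is drawn alike on both sides, and none of its bonds is among those that change.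

A drawing gives connectivity and formal charges, and a sceptic asks for more than that. Two conventions come first. Unless something else is named, an energy here is an electronic energy at B3LYP-D3(BJ)/ma-def2-SVP (with p functions on hydrogen) in a conductor-like polarizable continuum model of acetonitrile, and a barrier is counted from the complex of the two partners; the geometries were optimised in that medium too. By bond order is meant the Wiberg bond order in the IAO basis, by charge the IAO charge.

How far is S2 from C5, and how long is C5-Br8? 2% into the stretch of the path in which the bonds change, the electronic energy at B3LYP-D3(BJ)/ma-def2-SVP (with p functions on hydrogen) in a conductor-like polarizable continuum model of acetonitrile stands at 3.6 kcal/mol above the complex of the two partners; S2-C5 is 2.89 Å long (bond order 0.06), C5-Br8 is 2.03 Å long (0.93).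

Now the transition state, which no drawing of the two ends can show. Where does it lie? The transition state comes at 49% of the stretch of the path in which the bonds change. How much of the change in bond order of S2-C5 and C5-Br8 has happened by then? The two forming and breaking bonds have made 48% of their change in bond order at the transition state, on average: by that measure (under 40% early, over 60% late) it is central; where it lies on the way, in per cent of the stretch, is another measure. And how high does the transition state stand? The calculation gives a 14.7 kcal/mol barrier in electronic energy above the complex of the two partners at B3LYP-D3(BJ)/ma-def2-SVP (with p functions on hydrogen) in a conductor-like polarizable continuum model of acetonitrile. Beside it stands a 20.1 kcal/mol barrier in electronic energy above the complex of the two partners at ωB97M-V/def2-TZVP//B3LYP-D3(BJ)/ma-def2-SVP (with p functions on hydrogen) in a conductor-like polarizable continuum model of acetonitrile.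

Past the saddle, what has become of S2-C5 and C5-Br8? 97% into the stretch of the path in which the bonds change, the electronic energy at B3LYP-D3(BJ)/ma-def2-SVP (with p functions on hydrogen) in a conductor-like polarizable continuum model of acetonitrile stands at 0.2 kcal/mol above the complex of the two partners; S2-C5 is 1.90 Å long (bond order 0.92), C5-Br8 is 2.94 Å long (0.06). At 97% of that stretch the path is not yet at its end: the energy there lies 5.5 kcal/mol above the minimum at the product end of the path. The step comes out with a -5.3 kcal/mol reaction energy in electronic energy between the minima at the two ends of the path at B3LYP-D3(BJ)/ma-def2-SVP (with p functions on hydrogen) in a conductor-like polarizable continuum model of acetonitrile.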